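What is the barrier of this step in two kinds of calculation, where does the step stand among its class, and what allowance does a next step of that class need? The reaction as drawn is `C[C:4](C)=[C:1]=O.C[C:9]#[C:7]Br>>C[C:4]1(C)[C:1](=O)[C:9](C)=[C:7]1Br`. The step drawn here, read from left to right, is a [2+2] cycloaddition of a ketene with an alkyne to a cyclobutenone.

In the ketene `C[C:4](C)=[C:1]=O`, C4 carries two methyl groups and C1 carries the oxygen. C4 and C1 are joined by a double bond, and a second double bond joins C1 to the oxygen, giving two cumulated double bonds that run from C4 through C1 to the oxygen. In the alkyne `C[C:9]#[C:7]Br`, C9 carries one methyl group, C7 carries one bromine atom, and a triple bond joins C9 and C7. None of these four carbon atoms bears a hydrogen.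

Two bonds form between the molecules. C4-C7 forms, joining the carbon with the two methyl groups to the carbon with the bromine atom. C1-C9 forms, joining the carbon with the oxygen to the carbon with the single methyl group. C4-C1 drops to a single bond. C9-C7, a triple bond in the alkyne, becomes a double bond. No bond to a methyl group or to the bromine atom changes, and the double bond between C1 and the oxygen stands on both sides as drawn.

The product `C[C:9]1=[C:7](Br)[C:4](C)(C)[C:1]1=O` has a new four-membered ring of C4, C1, C9 and C7. In that ring, C4 bears the two methyl groups, C1 is a carbonyl carbon, and the double bond between C9 and C7 carries the methyl group on C9 and the bromine atom on C7.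

Both barriers are electronic energies in the gas phase, counted from the separated molecules, on geometries from B3LYP-D3(BJ)/def2-SVP. At B3LYP-D3(BJ)/def2-SVP this step's barrier is 20.0 kcal/mol, at B3LYP-D3(BJ)/def2-TZVP 22.5 kcal/mol: a move by +2.5 kcal/mol. For that change the class's median is +2.9 kcal/mol over 70 steps computed alike; eight of ten lie between +2.0 kcal/mol and +3.8 kcal/mol; this step lies inside that span. A next step of this class computed alike: its barrier at B3LYP-D3(BJ)/def2-SVP plus the class's median, give or take 0.9 kcal/mol, is what to expect at B3LYP-D3(BJ)/def2-TZVP: it held in eight of ten or more of these steps. On this step itself 20.0 kcal/mol with the median added gives 22.9 kcal/mol, 0.4 kcal/mol from the 22.5 kcal/mol at B3LYP-D3(BJ)/def2-TZVP: within that allowance; taken as it is, the barrier at B3LYP-D3(BJ)/def2-SVP misses that at B3LYP-D3(BJ)/def2-TZVP by 2.5 kcal/mol; this step is one of the 70 steps counted.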